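The 3-fluorophenyl member: `Fc1cccc([C:7]2=[C:9](C(F)(F)F)[C@@H:5]3CC[C@H:4]2[C:2]3=[O:8])c1>>[O+:8]#[C-:2].Fc1cccc([C:7]2=[CH:4]CC[CH:5]=[C:9]2C(F)(F)F)c1`

The trifluoroacetyl member: `O=C(C(F)(F)F)[C:7]1=[C:9](C(F)(F)F)[C@H:5]2CC[C@@H:4]1[C:2]2=[O:8]>>[O+:8]#[C-:2].O=C(C(F)(F)F)[C:7]1=[CH:4]CC[CH:5]=[C:9]1C(F)(F)F`

As drawn, from left to right, either reaction is a cheletropic loss of carbon monoxide from a cyclic ketone to a diene.

The single change between the two structures is the group on C7. In the 3-fluorophenyl member, C7 carries a benzene ring through one ring carbon, with fluorine meta to that carbon. In the trifluoroacetyl member, C7 carries the carbonyl carbon of a trifluoroacetyl group. The rest of the drawing is shared.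

Each reactant is a bridged bicyclic ketone. A six-membered carbon ring runs through C4, C7, C9, C5 and two methylene carbons. The carbonyl carbon C2, double-bonded to O8, bridges C4 and C5. C7-C9 is drawn as a double bond, and C9 carries a trifluoromethyl group in both members.

Two bonds break, C4-C2 and C5-C2, and none forms as drawn. Inside the six-membered ring, C7-C9 drops to a single bond, while C4-C7 and C9-C5 each rise to a double bond; outside it, C2-O8 rises to a triple bond.

C7 is an end of neither breaking bond. It is directly bonded to C4, which loses its bond to C2, so the changed group sits next to an atom that loses a bond. C5, the other atom that loses a bond to C2, lies two bonds from C7, through C9.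

The products are carbon monoxide, made of C2 and O8, and a six-membered ring diene with its double bonds at C4-C7 and C9-C5. The changed group stays on C7 of that diene, and the trifluoromethyl group stays on C9.

Each structure is the one optimised at B3LYP-D3(BJ)/def2-SVP, whatever the level of its energy; gaps of 1.0 kcal/mol or less are left uncalled; the barriers are given in electronic energy, in the gas phase; the two barriers have the same kind of zero: the reactant at its lowest located minimum.

The 3-fluorophenyl member comes to a barrier of 35.4 kcal/mol at B3LYP-D3(BJ)/def2-SVP, the trifluoroacetyl member to one of 31.8 kcal/mol; between the two lies a gap of 3.6 kcal/mol, the trifluoroacetyl member being the lower.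

At ωB97M-V/def2-TZVP the barrier is 37.8 kcal/mol for the 3-fluorophenyl member and 34.5 kcal/mol for the trifluoroacetyl member; the gap is 3.3 kcal/mol, and the lower barrier is the trifluoroacetyl member's.

From B3LYP-D3(BJ)/def2-SVP to ωB97M-V/def2-TZVP the 3-fluorophenyl member's barrier moves by +2.4 kcal/mol and the trifluoroacetyl member's by +2.7 kcal/mol; the gap between the two, counted as the trifluoroacetyl member's barrier less the 3-fluorophenyl member's, changes from -3.6 kcal/mol to -3.3 kcal/mol, by 0.3 kcal/mol.

Taking the counted pairs of the class together, 320 pairs of 264 reactions, the same change of level moves a barrier by 2.5 kcal/mol in the median and a pair's gap by 0.4 kcal/mol, sizes without sign; eight of ten gaps move by 0.8 kcal/mol or less; of the 131 pairs whose gap is called at B3LYP-D3(BJ)/def2-SVP, the order at ωB97M-V/def2-TZVP is the same in 107, the reverse in none and too close to call in 24; the count takes in this pair too.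

For a further pair of this class, the estimate of the gap at ωB97M-V/def2-TZVP is the gap at B3LYP-D3(BJ)/def2-SVP, to within 0.8 kcal/mol in eight cases of ten; the barriers themselves move at least twice as far: 2.5 kcal/mol in the median against 0.4 kcal/mol; these numbers leave aside how near either level comes to the truth.

With 0.3 kcal/mol, the move of this pair's gap lies within the allowance of 0.8 kcal/mol; and the order stands: the lower barrier is the trifluoroacetyl member's at B3LYP-D3(BJ)/def2-SVP and at ωB97M-V/def2-TZVP.

How often such an estimate holds was counted on some computed cases of the class; for further cases it may hold less often.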